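Two bonds have to be made in `FC(F)[C:1]#[N+:5][S-:6].CC(=O)O[CH:7]=[C:8](C)C>>CC(=O)O[C@@H:7]1[S:6][N:5]=[C:1](C(F)F)[C:8]1(C)C`: C1-C8 and S6-C7. None is drawn as breaking. C8-C7 drops to a single bond, and C1-N5, drawn triple on the left, is drawn double in the ring. The step drawn here, read from left to right, is a 1,3-dipolar cycloaddition of a nitrile sulfide to an alkene.

The nitrile sulfide `FC(F)[C:1]#[N+:5][S-:6]` presents the atoms C1, N5 and S6 in a row: N5 bears the formal positive charge, S6 the formal negative charge, and C1 the difluoromethyl group. The alkene `CC(=O)O[CH:7]=[C:8](C)C` has its carbon-carbon double bond between C7 and C8. C7 bears a hydrogen and the acetate oxygen, and C8 bears two methyl groups. As drawn, C1 pairs with C8, the carbon with the two methyl groups, and S6 pairs with C7, the carbon with the oxygen. The ring of the product `CC(=O)O[C@@H:7]1[S:6][N:5]=[C:1](C(F)F)[C:8]1(C)C` has five members. Going round it, the atoms are S6, N5, C1, C8 and C7. In that ring C8 has four carbon neighbours, and C7 is a stereocentre.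

The path can now be followed from the reactant end. Energies are given in electronic energy at B3LYP-D3(BJ)/def2-SVP in the gas phase, unless something else is named, and a barrier is counted from the complex of the two partners. By bond order is meant the Wiberg bond order in the IAO basis, by charge the IAO charge. How far apart do C1 and C8 stand, and S6 and C7, at the opening of the stretch in which the bonds change? At 2% of the stretch of the path in which the bonds change the electronic energy at B3LYP-D3(BJ)/def2-SVP in the gas phase is 6.3 kcal/mol above the complex of the two partners, with C1-C8 at 2.64 Å (bond order 0.06), S6-C7 at 3.06 Å (0.06).

Where does the transition state lie? The transition state comes at 25% of the stretch of the path in which the bonds change. Judged by how far the bond changes have come, the transition state is early. How high is the barrier? The climb comes out as a barrier in electronic energy above the complex of the two partners at B3LYP-D3(BJ)/def2-SVP in the gas phase that comes to 10.0 kcal/mol, with a barrier in electronic energy above the complex of the two partners at ωB97M-V/def2-TZVP//B3LYP-D3(BJ)/def2-SVP in the gas phase that comes to 13.6 kcal/mol right beside it. The path has a single stage.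

What lengths and bond orders do C1-C8 and S6-C7 reach beyond the transition state? At 98% of the stretch of the path in which the bonds change the electronic energy at B3LYP-D3(BJ)/def2-SVP in the gas phase is 33.3 kcal/mol below the complex of the two partners, with C1-C8 at 1.54 Å (bond order 0.95), S6-C7 at 2.09 Å (0.86). The point at 98% of that stretch is not the path's end: its energy stands 9.8 kcal/mol above the minimum at the product end of the path. The step has a -43.1 kcal/mol reaction energy in electronic energy between the minima at the two ends of the path at B3LYP-D3(BJ)/def2-SVP in the gas phase. For steps of this kind the more reliable ωB97M-V/def2-TZVP puts the reaction energy about 10 kcal/mol lower than B3LYP-D3(BJ)/def2-SVP does, which would make it about -53 kcal/mol for this step.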